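What could the forecaster see, and what could it not? It had the drawn structures and the list of bonds that change. It had no energy and no distance. The reaction as drawn is `CO[C@]([C@@H]1CS[C@H](CCc2ccccc2O)N1)([NH2+:2]CCC)[O-:6].c1ccc[nH:1][c:4]1=[O:9]>>C(C[NH:2][C@]([C@@H]1CS[C@H](CCc2ccccc2O)N1)([OH:6])OC)C.c1[c:4]([OH:9])[n:1]ccc1`.

As drawn, the step is a proton relay via 2-pyridone which converts a zwitterionic tetrahedral adduct into the neutral one.

What can be read off the drawing? In the substrate N2 carries a positive formal charge and O6 a negative one, and both atoms are bonded to the same carbon. N2 also bears H2. In the pyridone N1 bears H1, and O9 stands on C4. Two bonds form, O6-H1 and H2-O9. Two break, N2-H2 and N1-H1. O9-C4 becomes single. Three things have to be settled beyond this: how high the barrier is, where H1 stands at the saddle point, and where H2 stands there.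

The forecaster reasoned that nothing screened the two charges of the substrate in the gas phase. It argued that removing them should release much energy, even after paying for what it mistook for the less favourable tautomer on the pyridine side; in the gas phase the hydroxypyridine is in fact slightly more stable than the pyridone. The forecaster pictured a shallow well for the reactants, and it expected a barrier to match. For H1, the forecaster judged O6 to be by far the strongest base present and the hydrogen on N1 to be fairly acidic. That should put H1 past the midpoint at the transition state and close to O6. For H2, the forecaster reasoned that O9 became strongly basic only once the pyridone had given up H1. H2 should therefore stay mainly on N2 at the saddle point, and it should be stretched only moderately toward O9.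

Each of these expectations now has to be tested against a number.

The origin of both energies and geometries is a neural network potential, OrbMol v2. Counting starts at the minimum on the reactant side, in gas-phase electronic energy; at the start of the path the molecules form a single complex.

How high, then, is the barrier? The reactants face a barrier of 4.5 kcal/mol. The blind forecast of 2.5 kcal/mol for the barrier was 2.0 kcal/mol too low. A single arrangement and conformer of the partners was followed, and a lower one is not ruled out.

Next, where does H1 stand? The reactant has N1-H1 of length 1.05 Å at the start of the path. The saddle point has N1-H1 measuring 1.34 Å at the transition state and an O6-H1 distance of 1.16 Å in the transition structure. The guess of 1.20 Å for O6-H1 lay 0.04 Å too long. On the other side of the step, the product has an O6-H1 distance of 0.99 Å at the path's end.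

Distances leave one question open: how much of each bond is present at the transition state? Bond orders are Wiberg's, by GFN2-xTB. Around H1, the transition state shows a bond order of 0.50 for O6-H1 at the saddle beside a bond order of 0.37 for N1-H1. The carbon-oxygen bond of the pyridone stands there with a bond order of 1.39 for O9-C4.

And what of H2? Its two partners at the saddle point show a bond order of 0.70 for N2-H2 and a bond order of 0.18 for H2-O9. What do the distances say about the same hydrogen? The reactant has an N2-H2 separation of 1.05 Å in the path's first minimum, and the saddle point has N2-H2 at 1.10 Å at the transition state. N2-H2 in the transition state, 1.10 Å, is shorter than N1-H1, 1.34 Å. The product places H2 on O9, with H2-O9 measuring 1.00 Å at the path's end. One distance remains to be asked for: the saddle point shows H2-O9 of length 1.51 Å in the transition state. The forecast of 1.40 Å for H2-O9 ended up 0.11 Å too short. The potential was fitted to ωB97M-V/def2-TZVPD. To match DFT on similar steps, the energy of the saddle point was lowered by three tenths of a kcal/mol. The electronic energies contain no zero-point energy, while a hydrogen moves in this step. The drawing leaves out a hydrogen bond from a hydroxyl hydrogen of the substrate to O6, present at the start.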